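Start with the reactant in `C[C@H]1[C@H](C(F)(F)F)[C@@H:5]2[CH:8]=[CH:2][C@H:3]1[N:7]=[N:6]2>>C[C@H]1[C@H](C(F)(F)F)[CH:5]=[CH:8][CH:2]=[CH:3]1.[N:7]#[N:6]`. C3 and C5 each carry one hydrogen. C3 is bonded to the ring carbon with the methyl group, and C5 to the ring carbon with the trifluoromethyl group. N7 sits on C3 and N6 on C5, and the two nitrogens are joined by a double bond. On the carbon side, C2 sits on C3 and C8 on C5, and C8 and C2 are joined by a double bond.

Which bonds have to change? C3-N7 and N6-C5 break, and dinitrogen leaves. C3-C2 and C5-C8 each rise to a double bond, N6-N7 rises to a triple bond, and C8-C2 drops to a single bond.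

The step drawn here, read from left to right, is a retro-Diels-Alder loss of dinitrogen from the bicyclic adduct of an azine and an alkene.

How high is the barrier of this step, and what energy separates its two sides? The saddle point and the minima on both sides were optimised at B3LYP-D3(BJ)/def2-SVP, and every further level is a single point on those geometries. The level here is B3LYP-D3(BJ)/def2-SVP in the gas phase and the kind of energy electronic energy, save where another is named; a barrier is measured from the reactant at its lowest located minimum. The calculation finds a 6.4 kcal/mol barrier in electronic energy above the reactant at its lowest located minimum at B3LYP-D3(BJ)/def2-SVP in the gas phase. The overall step comes with a reaction energy in electronic energy between the separate, relaxed molecules of the two sides at B3LYP-D3(BJ)/def2-SVP in the gas phase that comes to -33.6 kcal/mol.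

What does B3LYP/def2-SVP give on those geometries? The step meets a 6.2 kcal/mol barrier in electronic energy above the reactant at its lowest located minimum at B3LYP/def2-SVP//B3LYP-D3(BJ)/def2-SVP in the gas phase. Its two sides come out with a reaction energy in electronic energy between the separate, relaxed molecules of the two sides at B3LYP/def2-SVP//B3LYP-D3(BJ)/def2-SVP in the gas phase that comes to -39.3 kcal/mol. Set against B3LYP-D3(BJ)/def2-SVP, B3LYP/def2-SVP//B3LYP-D3(BJ)/def2-SVP moves the barrier, counted from the reactant at its lowest located minimum, by 0.2 kcal/mol, which counts as about the same, both in electronic energy in the gas phase.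

And B3LYP-D3(BJ)/6-31G(d), which has another basis set? Here the step meets a 6.0 kcal/mol barrier in electronic energy above the reactant at its lowest located minimum at B3LYP-D3(BJ)/6-31G(d)//B3LYP-D3(BJ)/def2-SVP in the gas phase. The overall step carries a reaction energy in electronic energy between the separate, relaxed molecules of the two sides at B3LYP-D3(BJ)/6-31G(d)//B3LYP-D3(BJ)/def2-SVP in the gas phase that comes to -31.8 kcal/mol. Set against B3LYP-D3(BJ)/def2-SVP, B3LYP-D3(BJ)/6-31G(d)//B3LYP-D3(BJ)/def2-SVP moves the barrier, counted from the reactant at its lowest located minimum, by 0.4 kcal/mol, which counts as about the same, both in electronic energy in the gas phase.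

Now another functional on the basis set of the geometry's level: what does PBE0-D3(BJ)/def2-SVP give? The calculation has a 10.0 kcal/mol barrier in electronic energy above the reactant at its lowest located minimum at PBE0-D3(BJ)/def2-SVP//B3LYP-D3(BJ)/def2-SVP in the gas phase. For the two sides there is a reaction energy in electronic energy between the separate, relaxed molecules of the two sides at PBE0-D3(BJ)/def2-SVP//B3LYP-D3(BJ)/def2-SVP in the gas phase that comes to -25.3 kcal/mol. Set against B3LYP-D3(BJ)/def2-SVP, PBE0-D3(BJ)/def2-SVP//B3LYP-D3(BJ)/def2-SVP raises the barrier, counted from the reactant at its lowest located minimum, by 3.6 kcal/mol, both in electronic energy in the gas phase.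

Two levels remain, each with its own functional and basis set. What does M06-2X/def2-TZVP give? The step meets an 8.5 kcal/mol barrier in electronic energy above the reactant at its lowest located minimum at M06-2X/def2-TZVP//B3LYP-D3(BJ)/def2-SVP in the gas phase. Its two sides come out with a reaction energy in electronic energy between the separate, relaxed molecules of the two sides at M06-2X/def2-TZVP//B3LYP-D3(BJ)/def2-SVP in the gas phase that comes to -38.8 kcal/mol. Set against B3LYP-D3(BJ)/def2-SVP, M06-2X/def2-TZVP//B3LYP-D3(BJ)/def2-SVP raises the barrier, counted from the reactant at its lowest located minimum, by 2.1 kcal/mol, both in electronic energy in the gas phase.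

And ωB97X-D/6-311+G(d,p)? Here the calculation has a 10.1 kcal/mol barrier in electronic energy above the reactant at its lowest located minimum at ωB97X-D/6-311+G(d,p)//B3LYP-D3(BJ)/def2-SVP in the gas phase. The overall step carries a reaction energy in electronic energy between the separate, relaxed molecules of the two sides at ωB97X-D/6-311+G(d,p)//B3LYP-D3(BJ)/def2-SVP in the gas phase that comes to -35.5 kcal/mol. Set against B3LYP-D3(BJ)/def2-SVP, ωB97X-D/6-311+G(d,p)//B3LYP-D3(BJ)/def2-SVP raises the barrier, counted from the reactant at its lowest located minimum, by 3.7 kcal/mol, both in electronic energy in the gas phase.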